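On or next to the reacting atoms of `COC(=O)[CH:9]=[N+:7]=[N-:4].C[C:1](C)=[N:2]CC#N>>COC(=O)[C@H:9]1[N:7]=[N:4][N:2](CC#N)[C:1]1(C)C` stand a methyl ester group on C9, two methyl groups on C1, and a methylene group on N2 that carries a cyano group.

The step drawn here, read from left to right, is a 1,3-dipolar cycloaddition of a diazo compound to an imine.

What does the diazo compound bring to the step? Its reacting chain is C9, N7 and N4 in a row. C9 bears one hydrogen and the carbonyl carbon of the ester group. The C9-N7 bond and the N7-N4 bond are both drawn double, with a positive formal charge on N7 and a negative one on N4.

What does the imine bring? The C1-N2 bond is drawn double. C1 carries its two methyl groups and no hydrogen. N2 carries the methylene group. The cyano group stands on that methylene carbon and takes part in no bond change as drawn.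

Which bonds change? Two bonds form, C9-C1 and N4-N2, so each end of the diazo chain joins one atom of the imine. C9-N7 drops to a single bond. C1-N2 drops to a single bond. N7-N4 is drawn double on both sides of the arrow, and the formal charges on N7 and N4 are absent from the drawn product.

What is new in the product? The two new bonds close a ring of five atoms: C9, N7, N4, N2, C1. C9 now bears its hydrogen and ester group and is drawn as a stereocentre. C1 bears its two methyl groups between C9 and N2. N2 bears its methylene group and has single bonds to N4 and C1.

On geometries from B3LYP-D3(BJ)/def2-SVP throughout: electronic energies in the gas phase, with barriers from the separated molecules. 17.8 kcal/mol at B3LYP-D3(BJ)/def2-SVP, 23.4 kcal/mol at B3LYP-D3(BJ)/def2-TZVP: this step's barrier moves by +5.6 kcal/mol between the two. Among the 46 steps of its class computed alike the median move is +3.2 kcal/mol; between +2.3 kcal/mol and +4.9 kcal/mol lie eight of ten: this step lies over the upper end of that span. What to allow for on a next step of this class computed alike: 1.7 kcal/mol around the barrier at B3LYP-D3(BJ)/def2-SVP with the class's median added, as in eight of ten or more of these steps. On this step itself 17.8 kcal/mol with the median added gives 21.0 kcal/mol, 2.4 kcal/mol from the 23.4 kcal/mol at B3LYP-D3(BJ)/def2-TZVP: outside that allowance; taken as it is, the barrier at B3LYP-D3(BJ)/def2-SVP misses that at B3LYP-D3(BJ)/def2-TZVP by 5.6 kcal/mol; this step is one of the 46 steps counted.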